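`O=CC[C:6]#[C:1][CH2:5][OH:2]`

The ring in which the bonds of this step change has four atoms at the saddle point, O2, C5, C1 and C6, and the reaction as drawn is `O=CC[C:6]#[C:1][CH2:5][OH:2]>>O=CC[C:6](=[C:1]=[CH2:5])[OH:2]`. The class of this step gathers steps that start from one molecule, drawn from two public data sets and recomputed at one level, in each of which, as here, a carbon-oxygen bond forms, a carbon-oxygen bond breaks, a carbon-carbon single bond becomes a double bond and a carbon-carbon triple bond becomes a double bond. Of a structure only the changing bonds, and which of them have an atom in common, decide on membership; 8 non-hydrogen atoms is the largest member's size.

The reactant `O=CC[C:6]#[C:1][CH2:5][OH:2]` is an open chain of five carbons with an aldehyde group at one end and a primary alcohol group at the other. Its triple bond joins C6 and C1. C6 carries the methylene carbon that leads to the aldehyde group, and C1 carries C5. C5 is a methylene carbon as well, and it bears the hydroxyl group whose oxygen is O2. In the step, the O2-C5 bond breaks and the new O2-C6 bond forms. The C1-C6 triple bond becomes a double bond, and C5-C1 rises to a double bond. New in the product `[CH2:5]=[C:1]=[C:6]([OH:2])CC=O` are the two adjacent double bonds C5-C1 and C1-C6: C5 is now a terminal methylene carbon, C1 bears nothing beyond its two double bonds, and C6 bears the hydroxyl group of O2 beside the methylene carbon that leads to the aldehyde group.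

In this class one molecule passes through the saddle point; its barriers here are measured from the minimum at the reactant end of the path, at B3LYP-D3(BJ)/def2-SVP, gas phase, on that level's own geometries and harmonic frequencies. No vibration is ever at rest; what all of them keep at absolute zero is the zero-point energy, and its change enters the barrier. For this step the calculation gives 66.7 kcal/mol in electronic energy and 64.9 kcal/mol with zero-point energy: its correction is -1.8 kcal/mol. 33 of this class's steps give a median correction of -1.7 kcal/mol; their middle four fifths span -2.1 kcal/mol to -1.5 kcal/mol; the step told here lies inside that range. The rule to carry over: electronic barrier less 1.7 kcal/mol gives the barrier with zero-point energy, within 0.4 kcal/mol for at least four in five counted steps. The rule's answer for this step is 65.0 kcal/mol, the calculated barrier 64.9 kcal/mol; they part by 0.1 kcal/mol: inside the margin.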